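`Cl[c:8]1o[cH:1][cH:7][cH:6]1.O=C1C=C(Cl)C(=O)[CH:5]=[CH:9]1`

I start with the ring in which the bonds change. At the saddle point the reacting atoms C8, C6, C7, C1, C9 and C5 form a ring of six, and its shape is exo. I write the whole step down to keep the labels straight: `Cl[c:8]1o[cH:1][cH:7][cH:6]1.O=C1C=C(Cl)C(=O)[CH:5]=[CH:9]1>>O=C1C=C(Cl)C(=O)[C@H:5]2[C@@:8]3(Cl)O[C@H:1]([CH:7]=[CH:6]3)[C@@H:9]12`.

One partner is `Cl[c:8]1o[cH:1][cH:7][cH:6]1`. It has a five-membered ring with one oxygen. C8 carries the chlorine, C1 carries a hydrogen. The other partner is `O=C1C=C(Cl)C(=O)[CH:5]=[CH:9]1`, a six-membered ring with two carbonyl groups and one chlorine. Its unsubstituted double bond is C5-C9.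

Now the bonds. C8-C5 forms. C1-C9 forms. That makes two new bonds. C8-C6 drops to a single bond. C7-C1 drops to a single bond. C5-C9 drops to a single bond. C6-C7 rises to a double bond. The result is `O=C1C=C(Cl)C(=O)[C@H:5]2[C@@:8]3(Cl)O[C@H:1]([CH:7]=[CH:6]3)[C@@H:9]12`, with the oxygen bridging C8 and C1.

All structures, the saddle point and the minima on both sides, were optimised at B3LYP-D3(BJ)/def2-SVP. Every other level is a single point on those structures. What does each of these levels do to the barrier? By how much? And what does the dispersion term contribute?

I need a convention here: energies are given in electronic energy at B3LYP-D3(BJ)/def2-SVP in the gas phase, unless something else is named, and a barrier is counted from the separated molecules.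

I take the shifts and commit to an order of levels. I begin with the dispersion term: at B3LYP-D3(BJ)/def2-SVP, in electronic energy, the D3(BJ) dispersion term lowers the barrier, counted from the separated molecules, by 11.1 kcal/mol. Next I leave that term out and take another basis set: set against B3LYP-D3(BJ)/def2-SVP, B3LYP/6-31G(d)//B3LYP-D3(BJ)/def2-SVP raises the barrier, counted from the separated molecules, by 10.9 kcal/mol, both in electronic energy in the gas phase. Then I keep the term and go to the triple-zeta basis set: set against B3LYP-D3(BJ)/def2-SVP, B3LYP-D3(BJ)/def2-TZVP//B3LYP-D3(BJ)/def2-SVP raises the barrier, counted from the separated molecules, by 4.2 kcal/mol, both in electronic energy in the gas phase. Then the next name on my list: set against B3LYP-D3(BJ)/def2-SVP, M06-2X/def2-TZVP//B3LYP-D3(BJ)/def2-SVP raises the barrier, counted from the separated molecules, by 4.6 kcal/mol, both in electronic energy in the gas phase. Then the remaining one: set against B3LYP-D3(BJ)/def2-SVP, PBE0-D3(BJ)/def2-SVP//B3LYP-D3(BJ)/def2-SVP lowers the barrier, counted from the separated molecules, by 4.1 kcal/mol, both in electronic energy in the gas phase.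

How high is the barrier itself at each level? For this saddle point, on the geometries optimised at B3LYP-D3(BJ)/def2-SVP, the saddle point's and those of the minima on both sides, the barrier in electronic energy above the separated molecules in the gas phase comes to 11.7 kcal/mol at B3LYP-D3(BJ)/def2-SVP, 22.7 kcal/mol at B3LYP/6-31G(d), 22.9 kcal/mol at B3LYP/def2-SVP, 15.9 kcal/mol at B3LYP-D3(BJ)/def2-TZVP, 16.3 kcal/mol at M06-2X/def2-TZVP and 7.6 kcal/mol at PBE0-D3(BJ)/def2-SVP.

What about the two sides of the step? At the geometry's own level the calculation gives a reaction energy of -7.9 kcal/mol in electronic energy between the separate, relaxed molecules of the two sides at B3LYP-D3(BJ)/def2-SVP in the gas phase. With the dispersion term left out I find a reaction energy of 2.6 kcal/mol in electronic energy between the separate, relaxed molecules of the two sides at B3LYP/def2-SVP//B3LYP-D3(BJ)/def2-SVP in the gas phase. The other small basis set yields a reaction energy of 1.2 kcal/mol in electronic energy between the separate, relaxed molecules of the two sides at B3LYP/6-31G(d)//B3LYP-D3(BJ)/def2-SVP in the gas phase. The triple-zeta single point has a reaction energy of -2.8 kcal/mol in electronic energy between the separate, relaxed molecules of the two sides at B3LYP-D3(BJ)/def2-TZVP//B3LYP-D3(BJ)/def2-SVP in the gas phase. Next comes a reaction energy of -8.3 kcal/mol in electronic energy between the separate, relaxed molecules of the two sides at M06-2X/def2-TZVP//B3LYP-D3(BJ)/def2-SVP in the gas phase. I close the list with a reaction energy of -16.9 kcal/mol in electronic energy between the separate, relaxed molecules of the two sides at PBE0-D3(BJ)/def2-SVP//B3LYP-D3(BJ)/def2-SVP in the gas phase.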